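What has to be known before any height for this step can be trusted? Start with the drawing: `C[C:1](=[O:9])[C-:4](C)[N+:6]#[C:5]C1CCCC1>>C[c:1]1[o:9][c:5](C2CCCC2)[n:6][c:4]1C`. On the left, C1 carries a methyl group and the carbonyl oxygen O9. C4, next to it, carries a methyl group and the formal negative charge. N6, bound to C4, carries the formal positive charge, and C5, triple-bonded to N6, carries the cyclopentyl ring. The right side holds a five-membered ring with one oxygen, one nitrogen and three carbons. The new bond C5-O9 closes it. C1-O9 drops to a single bond, C5-N6 drops to a double bond, and C4-C1 rises to a double bond. The step drawn here, read from left to right, is a ring closure of a C-acyl nitrile ylide to an oxazole.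

How high is the saddle point between these two ends? And when somebody quotes that height, what exactly is being quoted: which kind of energy, counted from where, at which level, in which medium? A convention comes first: unless the sentence names something else, read every energy as electronic energy at ωB97M-V/def2-TZVP on geometries from B3LYP-D3(BJ)/def2-SVP in the gas phase and every barrier as measured from the reactant at its lowest located minimum. On that footing, the step has a barrier that comes to 1.6 kcal/mol above the reactant at its lowest located minimum, in electronic energy at ωB97M-V/def2-TZVP//B3LYP-D3(BJ)/def2-SVP in the gas phase.

Is that the whole answer? What happens once zero-point energy enters? The same saddle point then has a barrier that comes to 1.2 kcal/mol above the reactant at its lowest located minimum, in electronic energy with zero-point energy at ωB97M-V/def2-TZVP//B3LYP-D3(BJ)/def2-SVP in the gas phase. And as an enthalpy? The calculation arrives at a barrier that comes to 0.7 kcal/mol above the reactant at its lowest located minimum, in enthalpy at ωB97M-V/def2-TZVP//B3LYP-D3(BJ)/def2-SVP in the gas phase. A free energy is the next thing to ask for, and the harmonic treatment yields a barrier that comes to 2.2 kcal/mol above the reactant at its lowest located minimum, in free energy (harmonic, 1 atm) at ωB97M-V/def2-TZVP//B3LYP-D3(BJ)/def2-SVP in the gas phase. What does the treatment of the low modes change? The alternative treatment brings a barrier that comes to 1.9 kcal/mol above the reactant at its lowest located minimum, in free energy (low modes after Grimme, 1 atm) at ωB97M-V/def2-TZVP//B3LYP-D3(BJ)/def2-SVP in the gas phase. One choice remains open. The standard state of a dissolved species fixes the concentration at which its free energy is quoted. With that choice made, the harmonic treatment gives a barrier that comes to 2.2 kcal/mol above the reactant at its lowest located minimum, in free energy (harmonic, 1 M) at ωB97M-V/def2-TZVP//B3LYP-D3(BJ)/def2-SVP in the gas phase. The alternative treatment of the low modes gives a barrier that comes to 1.9 kcal/mol above the reactant at its lowest located minimum, in free energy (low modes after Grimme, 1 M) at ωB97M-V/def2-TZVP//B3LYP-D3(BJ)/def2-SVP in the gas phase.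

What do other levels say on the same geometries? Keeping the structures of the saddle point and of the minima on both sides as B3LYP-D3(BJ)/def2-SVP gave them, the barrier in electronic energy above the reactant at its lowest located minimum in the gas phase is 2.8 kcal/mol at B3LYP-D3(BJ)/def2-SVP, 2.6 kcal/mol at B3LYP-D3(BJ)/6-31G(d), 3.3 kcal/mol at M06-2X/6-31G(d), 3.4 kcal/mol at M06-2X/def2-TZVP and 1.6 kcal/mol at ωB97M-V/def2-TZVP. Each of these still needs checking against the level that supplied the geometries. Taking them in turn, in electronic energy in the gas phase, the change from B3LYP-D3(BJ)/def2-SVP to B3LYP-D3(BJ)/6-31G(d)//B3LYP-D3(BJ)/def2-SVP moves the barrier, counted from the reactant at its lowest located minimum, by 0.2 kcal/mol: the two values count as about the same. Next, in electronic energy in the gas phase, the change from B3LYP-D3(BJ)/def2-SVP to M06-2X/6-31G(d)//B3LYP-D3(BJ)/def2-SVP moves the barrier, counted from the reactant at its lowest located minimum, by 0.5 kcal/mol: the two values count as about the same. Then, in electronic energy in the gas phase, the change from B3LYP-D3(BJ)/def2-SVP to M06-2X/def2-TZVP//B3LYP-D3(BJ)/def2-SVP moves the barrier, counted from the reactant at its lowest located minimum, by 0.6 kcal/mol: the two values count as about the same.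

What about the medium, which so far has been empty space? Four continuum treatments remain to be examined. At B3LYP-D3(BJ)/def2-SVP, in electronic energy, a conductor-like polarizable continuum model of acetonitrile in place of the gas phase raises the barrier, counted from the reactant at its lowest located minimum, by 1.2 kcal/mol. Beside that, at B3LYP-D3(BJ)/def2-SVP, in electronic energy, the SMD (solvation model based on density) continuum model of acetonitrile in place of the gas phase raises the barrier, counted from the reactant at its lowest located minimum, by 1.3 kcal/mol. Turning to the remaining medium, at B3LYP-D3(BJ)/def2-SVP, in electronic energy, a conductor-like polarizable continuum model of toluene in place of the gas phase moves the barrier, counted from the reactant at its lowest located minimum, by 0.6 kcal/mol: the two values count as about the same. Finally, at B3LYP-D3(BJ)/def2-SVP, in electronic energy, the SMD (solvation model based on density) continuum model of toluene in place of the gas phase moves the barrier, counted from the reactant at its lowest located minimum, by 0.9 kcal/mol: the two values count as about the same.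

Where does the step lead? The step has a reaction energy of -49.7 kcal/mol between the minima at the two ends of the path, in electronic energy at ωB97M-V/def2-TZVP//B3LYP-D3(BJ)/def2-SVP in the gas phase. The path shows a reaction energy of -40.7 kcal/mol between the minima at the two ends of the path, in electronic energy at B3LYP-D3(BJ)/def2-SVP in the gas phase.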